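`CCO[C:3](/[CH:7]=[N:9]/C)=[CH:8]/[O:2][C:6](C)=O>>CCO/[C:3](=[CH:7]/[N:9](C)[C:6](C)=O)[CH:8]=[O:2]`

`C/[N:9]=[CH:7]/[C:3]([N+](=O)[O-])=[CH:8]\[O:2][C:6](C)=O>>C[N:9](/[CH:7]=[C:3](/[N+](=O)[O-])[CH:8]=[O:2])[C:6](C)=O`

Taken from left to right as drawn, the one reaction is a 1,5-shift of an acyl group from oxygen to nitrogen and so is the other.

One group separates the two reactions: the ethoxy member has an ethoxy group on C3, and the nitro member has a nitro group on that same carbon. The left-hand side of each is an open-chain enol ester that also holds an imine. C3 is double-bonded to C8, C8 carries O2, and O2 carries the acetyl group through its carbonyl carbon C6. The other branch from C3 is C7, double-bonded to N9, and N9 bears a methyl group. The right-hand side of each has an aldehyde at C8 and an amide at N9, with C3 double-bonded to C7. The changes are the same in the two members. The new bond is N9-C6, and O2-C6 is gone, so the acetyl group stands on nitrogen on the right. C7-C3 rises to a double bond and C8-O2 rises to a double bond. N9-C7 drops to a single bond and C3-C8 drops to a single bond. On each side the changed group sits on C3, an atom whose bonds to C7 and C8 change. C3 is one atom removed from N9 through C7 and one atom removed from O2 through C8.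

Reaction energies are ranked with their signs, the more negative being the lower, and not ranked at 1.0 kcal/mol or less apart; one definition serves both members: right-hand side less left-hand side, taken between the reactant and the product, each at its lowest located minimum; the four reaction energies are electronic energies, computed at B3LYP-D3(BJ)/def2-SVP; the structures of reactants and products were optimised once, in the gas phase, and both media use them.

The ethoxy member's reaction energy in the gas phase amounts to -7.6 kcal/mol, the nitro member's to -14.1 kcal/mol: the nitro member is lower in reaction energy by 6.5 kcal/mol.

In a conductor-like polarizable continuum model of toluene the ethoxy member shows a reaction energy of -8.6 kcal/mol, the nitro member one of -15.6 kcal/mol; the nitro member's reaction energy is the lower of the two, by 7.0 kcal/mol.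

The nitro member's reaction energy less the ethoxy member's equals the energy of an exchange on paper, in which the nitro member's reaction runs forwards and the ethoxy member's backwards.

Putting the conductor-like model of toluene in place of the gas phase shifts the ethoxy member's reaction energy by -1.0 kcal/mol and the nitro member's by -1.5 kcal/mol; the difference reads -6.5 kcal/mol in the gas phase and -7.0 kcal/mol in the conductor-like model of toluene and so changes by 0.5 kcal/mol.

The count for this class covers 168 pairs built from 147 reactions: the median sizes are 1.0 kcal/mol for the shift of a reaction energy and 0.6 kcal/mol for the change of a difference; in eight pairs out of ten the change stays at 1.2 kcal/mol or less; a lower member is named in the gas phase in 107 pairs; in the conductor-like model of toluene that member stays lower in 95, gives way in none, and the call is too close in 12; this pair is part of that count.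

In the case of one more pair from this class, take the difference in the conductor-like model of toluene to be its value in the gas phase: within 1.2 kcal/mol of that value eight times out of ten; of the 107 ranked pairs the ranking survives in 95; one reaction energy alone shifts by 1.0 kcal/mol in the median, more than the 0.6 kcal/mol of a difference but short of double; what is measured is the change of medium, not the error of the continuum model.

Carried over unchanged, this pair's difference would be off by 0.5 kcal/mol, within the 1.2 kcal/mol allowed; the ranking is the same both times: the nitro member lies lower in the gas phase and in the conductor-like model of toluene.

How often such an estimate holds was counted on some computed cases of the class; for further cases it may hold less often.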